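The forecaster could see the drawn structures, the bonds that change, the method and the medium; it saw no energy, no length and no bond order. The reactant is `[H]/N=C(\CC(=O)N=C)OC`, and the labelled step is `[H]/N=[C:5](/[O:9]C)[CH2:2][C:7](=O)[N:1]=[CH2:6]>>N=[C:5]=[CH2:2].C[O:9][CH2:6][N:1]=[C:7]=O`. Reading the structures, the methoxy oxygen O9 is bonded to the imidate carbon C5. C5 is joined through the methylene carbon C2 to the carbonyl carbon C7. C7 carries the nitrogen N1, which is doubly bonded to the terminal methylene carbon C6. As drawn, C6-O9 forms, C2-C7 breaks, and C5-O9 breaks. The six atoms O9, C5, C2, C7, N1 and C6 make up the ring of the transition state, and the molecule falls into two fragments, `C=C=N` and `COCN=C=O`.

From these structures the forecaster pictured a cyclic fragmentation in which six electrons move around the ring. The forecaster reasoned that a fragmentation with this balance of bond breaking against bond forming should be costly. It reasoned that cyclic delocalization and the stability of the isocyanate fragment would keep the cost down, and on this balance it guessed its barrier. The forecaster thought that O9 would keep a lone pair free to engage C6 during the migration. It expected the oxygen to stand roughly midway between its two carbons at the saddle point, with the forming bond to C6 still long. The forecaster assumed that the carbon-carbon bond would be stretched to a similar degree, so that all changes would run roughly in step. The forecaster concluded that the transition state would be central.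

The geometry comes first. The calculation places C6-O9 at 1.49 Å and C2-C7 at 1.83 Å and C5-O9 at 1.98 Å at the transition state. For reference, it gives C2-C7 at 1.53 Å at the reactant end of the path and C5-O9 at 1.35 Å, while the new bond ends as C6-O9 at 1.39 Å at the product end of the path. The saddle point carries a single imaginary frequency of 454i cm-1. Within that mode, C5-O9 makes up 53% of the stretching of the three forming and breaking bonds in the imaginary mode, and C2-C7 makes up 40% of the stretching of the three forming and breaking bonds in the imaginary mode.

How far has each bond gone? A convention is needed here: the bond orders are of Wiberg's kind, in the IAO basis and the charges are IAO charges, at B3LYP-D3(BJ)/def2-SVP. The calculation finds a bond order of 0.82 for C6-O9 at the transition state and a bond order of 0.56 for C2-C7. In terms of progress, C6-O9 stands at 84% of its change in bond order, and C2-C7 stands at 41% of its change in bond order. For the second breaking bond, C5-O9 stands at 71% of its change in bond order. The three changes thus run less in step than the forecaster assumed. As for the sequence, along the path C6-O9 changes before C2-C7, and along the path C2-C7 lags behind C5-O9. Over the whole set, the three forming and breaking bonds have made 65% of their change in bond order on average at the transition state. On the form of the path, along the path the bonds change in one stage.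

The energies need their convention as well: barriers are counted from the minimum at the reactant end of the path; unless something else is named they are given in electronic energy, in the gas phase, at M06-2X/def2-TZVP//B3LYP-D3(BJ)/def2-SVP. The calculation gives a barrier of 58.3 kcal/mol in electronic energy above the minimum at the reactant end of the path at M06-2X/def2-TZVP//B3LYP-D3(BJ)/def2-SVP in the gas phase. The fragmentation itself comes with a reaction energy of 19.1 kcal/mol in electronic energy between the minima at the two ends of the path at M06-2X/def2-TZVP//B3LYP-D3(BJ)/def2-SVP in the gas phase.

The verdicts can now be taken item by item. On the forming bond: the blind forecast of 1.95 Å for C6-O9 at the transition state came out 0.46 Å too long. On the carbon-carbon bond: the forecast of 2.10 Å for C2-C7 came out 0.27 Å too long. On the position of the saddle point: the blind forecast that the transition state would be central does not hold: this is a late transition state. On the barrier: the blind forecast of 38.0 kcal/mol for the barrier in electronic energy above the minimum at the reactant end of the path at M06-2X/def2-TZVP//B3LYP-D3(BJ)/def2-SVP in the gas phase came out 20.3 kcal/mol too low.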